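The forecaster had before it the drawn structures, the list of bonds that change, and the level and medium of the intended calculation; it had no geometry, no energy and no frequency. The reactant is `[H]/N=C(\C=N\[H])CCC`, a chain that carries two imine groups on neighbouring carbons and ends in a propyl group. The labelled form, `[H]/N=C(C[CH2:5]C)\[CH:1]=N\[H]`, marks the two carbons that matter. C1 is the terminal imine carbon and bears H1. C5 is the methylene carbon next to the terminal methyl group and bears H5. In the step C5-H5 breaks and C1-H1 breaks, while H1-H5 forms and C5-C1 forms. The products are therefore dihydrogen, `[H][H]`, and a four-membered carbon ring with two exocyclic imine groups and one methyl group, `[H]/N=C1/C[CH:5](C)/[C:1]1=N\[H]`. The reacting atoms C1, H1, H5 and C5 make up a ring of four at the transition state.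

From this alone the forecaster reasoned toward a barrier. It reasoned that two carbon-hydrogen bonds would have to be given up for one bond between the hydrogens and one ring bond, so that the step should cost energy overall. The forecaster argued that extrusion of dihydrogen in a single act should carry a high intrinsic barrier, and it expected the cost of the reaction to come on top of that. The forecaster concluded that a step of this energetic profile should have a late transition state. On the breaking bonds, the forecaster thought that the methyl group on C5 would weaken C5-H5 relative to C1-H1, so it expected C5-H5 to be the more stretched of the two at the saddle point.

The geometry comes first. At the start the calculation gives C5-H5 at 1.11 Å at the reactant end of the path and C1-H1 at 1.11 Å. The saddle point it locates shows H1-H5 at 1.02 Å and C5-C1 at 2.09 Å and C5-H5 at 1.64 Å and C1-H1 at 1.59 Å at the transition state, and it has a single imaginary frequency of 1612i cm-1. Within that mode, of the stretching of the four forming and breaking bonds in the imaginary mode, C5-H5 makes up 43%, and of the stretching of the four forming and breaking bonds in the imaginary mode, C5-C1 makes up 1%. At the far end, the calculation places H1-H5 at 0.77 Å at the product end of the path and C5-C1 at 1.54 Å.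

How far each bond has changed is a question of bond orders, and here the bond orders are of Wiberg's kind, in the IAO basis and the charges are IAO charges, at B3LYP-D3(BJ)/def2-SVP. For the breaking bonds the calculation finds that C5-H5 has covered 83% of the way to its product bond order at the transition state and that C1-H1 has covered 70% of the way to its product bond order. For the forming bonds it finds that H1-H5 has covered 32% of the way to its product bond order and that C5-C1 has covered 38% of the way to its product bond order. Over the whole set, the four forming and breaking bonds have made 56% of their change in bond order on average. As for the course of the path, along the path the bonds change in one stage, and along the path C5-C1 lags behind C5-H5.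

The energies need a convention: unless something else is named, an energy here is an electronic energy at M06-2X/def2-TZVP on geometries from B3LYP-D3(BJ)/def2-SVP in the gas phase, and a barrier is counted from the minimum at the reactant end of the path. The calculation gives a reaction energy of 35.4 kcal/mol in electronic energy between the minima at the two ends of the path at M06-2X/def2-TZVP//B3LYP-D3(BJ)/def2-SVP in the gas phase. For the climb it gives a barrier of 117.1 kcal/mol in electronic energy above the minimum at the reactant end of the path at M06-2X/def2-TZVP//B3LYP-D3(BJ)/def2-SVP in the gas phase.

The verdicts can now be taken item by item. On the bond at C5: the blind forecast of 1.65 Å for C5-H5 at the transition state came out 0.01 Å too long, which counts as a hit. On the bond at C1: the forecast of 1.55 Å for C1-H1 came out 0.04 Å too short, which counts as a hit. On the place of the saddle point along the path: the blind forecast that the transition state would be late does not hold: the transition state is central. On the height of the barrier: the blind forecast of 90.0 kcal/mol for the barrier in electronic energy above the minimum at the reactant end of the path at M06-2X/def2-TZVP//B3LYP-D3(BJ)/def2-SVP in the gas phase came out 27.1 kcal/mol too low.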